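`C[C:7]1=[CH:8][C:2](=O)[C@@:1]1(C)c1ccncc1`

Which bonds change in this step, how far is its barrier corrected, and what margin do I keep for a further reaction of the same class?

Let us take the bonds one by one: C2-C1 is the one bond that breaks, and C2-C8, C7-C1 and C8-C7 are the three that change their order in the step as drawn: `C[C:7]1=[CH:8][C:2](=O)[C@@:1]1(C)c1ccncc1>>C/[C:7]([CH:8]=[C:2]=O)=[C:1](\C)c1ccncc1`.

The step drawn here, read from left to right, is an electrocyclic ring opening of a cyclobutenone to a vinylketene.

Start on the left, with `C[C:7]1=[CH:8][C:2](=O)[C@@:1]1(C)c1ccncc1`. Its four ring atoms run C1, C2, C8, C7 and back to C1. C2 is the carbonyl carbon, and its oxygen stands outside the ring. C7 and C8 share the ring's carbon-carbon double bond; C7 bears a methyl group and C8 bears one hydrogen. C1 is the saturated ring atom. Besides C2 and C7 it bears a second methyl group and a pyridine ring, attached through the carbon opposite the ring nitrogen. Those four different neighbours make C1 a stereocentre, and the drawing fixes its configuration.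

Now go through the changes. C2-C1 breaks, and the four-membered ring is gone with it. C8-C7 drops to a single bond. C7-C1 rises to a double bond. C2-C8 rises to a double bond. The carbon-oxygen bond on C2 is drawn double on both sides, and the ring nitrogen stands outside the list of changing bonds. The methyl groups, the hydrogen on C8 and the pyridine ring all stay on the atoms that carried them.

What is new in `C/[C:7]([CH:8]=[C:2]=O)=[C:1](\C)c1ccncc1` is an open chain in which C2 bears two double bonds, one to its oxygen and one to C8, and C1, with three neighbours, has ceased to be a stereocentre.

Counted from the minimum at the reactant end of the path; in this class one molecule passes through the saddle point; all at B3LYP-D3(BJ)/def2-SVP in the gas phase, the geometries and harmonic frequencies too.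

Vibrations keep half a quantum each even at absolute zero: the zero-point energy; its change on the way to the saddle point goes into the barrier.

This reaction's barrier: 24.6 kcal/mol in electronic energy, 22.7 kcal/mol with zero-point energy; the correction is -1.9 kcal/mol.

Four in five of 96 counted reactions of the class show a correction from -1.8 kcal/mol to -1.4 kcal/mol, median -1.6 kcal/mol.

A margin of 0.2 kcal/mol around the electronic barrier less 1.6 kcal/mol took in at least four in five of these reactions: keep it for a further reaction.

24.6 kcal/mol less 1.6 kcal/mol leaves 23.0 kcal/mol; computed: 22.7 kcal/mol; the gap, 0.3 kcal/mol, lies outside the margin.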